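The bonds to be made and broken are named by the labels of the reaction `O=[C:9]([N:5]=[N+:2]=[N-:6])[C:1]1(c2cc(F)cc(F)c2)CCC1>>[N:6]#[N:2].O=[C:9]=[N:5][C:1]1(c2cc(F)cc(F)c2)CCC1`. As drawn, from left to right, this step is a Curtius rearrangement. The new bond is C1-N5, which forms between the ring carbon C1 and the nitrogen N5. Two bonds break: C1-C9, between that ring carbon and the carbonyl carbon, and N5-N2, inside the azide chain. The left side holds one molecule, an acyl azide. Its carbonyl carbon, C9, carries the oxygen atom and is joined to N5 by a single bond. The chain runs from N5 through N2 to N6, with N5-N2 and N2-N6 both drawn as double bonds. N2 bears a formal positive charge and N6 a formal negative charge, and these two charges cancel. C1 is a quaternary carbon of a cyclobutane ring, and it also carries a phenyl ring with a fluorine atom at each meta position. The right side holds two molecules, and neither has a formal charge on any atom. One is dinitrogen, built from N2 and N6 alone, in which N2-N6 rises to a triple bond. The other is an isocyanate, in which C9-N5 rises to a double bond. In this molecule C9 is the central atom of the isocyanate group, bound to oxygen and to N5, and N5 is the atom attached to the cyclobutane ring at C1.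

In this class one molecule becomes two; each reaction energy is the difference between the separate, relaxed molecules of the two sides: what the product side has, less what the reactant side has; everything here is at B3LYP-D3(BJ)/def2-SVP in the gas phase, the geometries and harmonic frequencies too; each species counts as an ideal gas at 1 atm, 298.15 K. The electronic reaction energy of this step, -43.4 kcal/mol, becomes -56.6 kcal/mol in free energy: the correction amounts to -13.2 kcal/mol. -11.5 kcal/mol is the entropy term by itself: splitting one molecule into two trades vibration for translation and rotation; beside the entropy term stands -1.7 kcal/mol of zero-point energy and thermal enthalpy. For the 8,144 computed steps of whatever class in which one molecule becomes two, the largest with 24 non-hydrogen atoms, the median correction is -15.1 kcal/mol, four in five from -17.1 kcal/mol to -13.3 kcal/mol; for a similar step of a class not counted here: take 15.1 kcal/mol off its electronic reaction energy; margin 2.0 kcal/mol. The margin is too narrow for some kinds of splitting, though, which take off about 18 kcal/mol. In this one class 224 steps are counted: median correction -12.7 kcal/mol, four fifths of them between -13.3 kcal/mol and -12.0 kcal/mol; this step lies inside that range. With the class known, take 12.7 kcal/mol off a further step's electronic reaction energy to get the one in free energy, with a margin of 0.7 kcal/mol, that range's farthest reach from its median; both margins are on the correction between the two kinds of energy, neither on the level's own error. Worked on this step, the rule by the count of molecules gives -58.5 kcal/mol; computed: -56.6 kcal/mol; 1.9 kcal/mol apart, inside the count's margin of 2.0 kcal/mol. The class's rule yields -43.4 kcal/mol less 12.7 kcal/mol, that is -56.1 kcal/mol, and leaves 0.5 kcal/mol to the computed -56.6 kcal/mol: inside the class's margin of 0.7 kcal/mol; on this step the class's rule is the closer of the two. With the geometries unchanged, a better level, ωB97M-V/def2-TZVP, gives this step an electronic reaction energy of -53.1 kcal/mol.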